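The bonds at issue can be read off `CC(=O)OC[Se:9]C.C1CC1[C:6](=[O:5])[O:4][OH:2]>>CC(=O)OC[Se@:9](C)=[O:2].C1CC1[C:6]([OH:5])=[O:4]`: Se9-O2 and H2-O5 form, while O2-H2 and O2-O4 break. As drawn, from left to right, this step is an oxidation of a selenide to the selenoxide by a peracid. On the left, Se9 carries a methyl group and a methylene group that links it to the oxygen of an ester, and the peracid carries a three-membered carbon ring on C6. On the right, O2 stands on selenium as a terminal oxygen, and the former H2 stands on O5. At C6, C6-O5 drops to a single bond and O4-C6 rises to a double bond.

The saddle point that joins the two sides and the minima on both sides were optimised at B3LYP-D3(BJ)/def2-SVP; every other level discussed here is a single point on those geometries. Two questions are open. How high is this saddle point, and from which zero is its height counted? How far does the number differ from one level to another? The discussion concerns this one saddle point and nothing wider.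

The setting, unless another is named: electronic energy, B3LYP-D3(BJ)/def2-SVP, the gas phase, with a barrier measured from the separated molecules. For the climb to the saddle point the calculation gives a barrier of 1.2 kcal/mol at B3LYP-D3(BJ)/def2-SVP in the gas phase, in electronic energy, above the separated molecules. The step as a whole comes out with a reaction energy of -24.1 kcal/mol at B3LYP-D3(BJ)/def2-SVP in the gas phase, in electronic energy, between the separate, relaxed molecules of the two sides. The reacting molecules also meet in a complex on the way to the saddle point, and that offers a second zero. What does the barrier look like from there? The computed path has a barrier of 9.3 kcal/mol at B3LYP-D3(BJ)/def2-SVP in the gas phase, in electronic energy, above the complex of the two partners. Counted from the complex of the two partners the barrier in electronic energy at B3LYP-D3(BJ)/def2-SVP in the gas phase is 8.1 kcal/mol higher than counted from the separated molecules. Keep basis-set superposition in mind: with a double-zeta basis, partners that sit close use each other's basis functions, so the complex and the saddle point both come out a few kcal/mol too low relative to the separated molecules.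

The remaining levels can be taken one change at a time, and the basis set comes up for review ahead of the functional. The next level is B3LYP-D3(BJ)/def2-TZVP, and it replaces the basis set alone. This single point yields a barrier of 3.5 kcal/mol at B3LYP-D3(BJ)/def2-TZVP//B3LYP-D3(BJ)/def2-SVP in the gas phase, in electronic energy, above the separated molecules. For the whole step it has a reaction energy of -29.9 kcal/mol at B3LYP-D3(BJ)/def2-TZVP//B3LYP-D3(BJ)/def2-SVP in the gas phase, in electronic energy, between the separate, relaxed molecules of the two sides. With B3LYP-D3(BJ)/def2-SVP as the reference, B3LYP-D3(BJ)/def2-TZVP//B3LYP-D3(BJ)/def2-SVP gives a barrier, counted from the separated molecules, that is 2.3 kcal/mol higher, in electronic energy in the gas phase.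

The last level returns to the basis set of the optimisation and replaces the functional. Here the saddle point stands at a barrier of 5.4 kcal/mol at PBE0-D3(BJ)/def2-SVP//B3LYP-D3(BJ)/def2-SVP in the gas phase, in electronic energy, above the separated molecules. The step as a whole carries a reaction energy of -23.7 kcal/mol at PBE0-D3(BJ)/def2-SVP//B3LYP-D3(BJ)/def2-SVP in the gas phase, in electronic energy, between the separate, relaxed molecules of the two sides. With B3LYP-D3(BJ)/def2-SVP as the reference, PBE0-D3(BJ)/def2-SVP//B3LYP-D3(BJ)/def2-SVP gives a barrier, counted from the separated molecules, that is 4.2 kcal/mol higher, in electronic energy in the gas phase.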